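What could the forecaster see, and what stayed hidden from it? It had the drawn structures and the bonds that change, and it had no number of the calculation. So the first thing to establish is what the drawing itself shows. The step as drawn is `O=[N+]([O-])c1cccc([C:4]#[N+:8][O-:3])c1.FC(F)(F)[C:2]#[C:9]C(F)(F)F>>O=[N+]([O-])c1cccc(-[c:4]2[n:8][o:3][c:9](C(F)(F)F)[c:2]2C(F)(F)F)c1`.

As drawn, from left to right, this step is a 1,3-dipolar cycloaddition of a nitrile oxide to an alkyne. Partner A is `O=[N+]([O-])c1cccc([C:4]#[N+:8][O-:3])c1`, which bears O3, C4 and N8, and partner B is `FC(F)(F)[C:2]#[C:9]C(F)(F)F`, which bears C2 and C9.

What can be read straight off these structures? C4 is joined to N8, N8 is joined to O3, and C4 also bears the benzene ring with its nitro group. C2 and C9 are joined by the triple bond, and each of them bears a trifluoromethyl group. C4-C2 forms and O3-C9 forms, and these two new bonds close a ring of five atoms through C4, N8, O3, C9 and C2.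

How high a barrier should such a pair face? The forecaster reasoned that both partners carried strongly electron-withdrawing groups, and it judged them a poor pairing in frontier-orbital terms. It expected that pairing to push the barrier up, and it expected the activated alkyne and the strongly exothermic reaction to pull the barrier back. What should the two new bonds look like at the top of the climb? The forecaster reasoned that the symmetric alkyne would give no bias between C2 and C9. It reasoned that any asynchrony would come from the dipole itself. It expected C4-C2 to be the more advanced bond because it took C4 for the larger-coefficient terminus, probably mistakenly here: that holds for the dipole's LUMO, but the HOMO, which should matter more towards this electron-poor alkyne, has its larger coefficient on O3. It expected a shorter distance at the transition state for C4-C2 than for O3-C9. The forecaster concluded that the large exothermicity should place the transition state early.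

Those are expectations, and each now needs its number. Before any height can mean anything, two things must be known: where it is counted from and by which method. Unless the sentence names something else, read every energy as electronic energy at M06-2X/def2-TZVP on geometries from B3LYP-D3(BJ)/def2-SVP in the gas phase and every barrier as measured from the complex of the two partners.

Does anything stop on the way, an intermediate for instance? The path runs in one stage. What, then, does the climb cost each partner, and what comes back once they interact? The electronic distortion energy of partner A at B3LYP-D3(BJ)/def2-SVP in the gas phase, 15.3 kcal/mol, is larger than that of partner B, 8.6 kcal/mol. The 15.3 kcal/mol of electronic energy to distort partner A, the 8.6 kcal/mol of electronic energy to distort partner B and the electronic interaction energy of -18.5 kcal/mol between them add up to the barrier of 5.4 kcal/mol in electronic energy above the separated molecules at B3LYP-D3(BJ)/def2-SVP in the gas phase.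

That sum starts from the separated molecules, so it leaves one question open: how high is the climb from the complex? The calculation finds a barrier that comes to 16.7 kcal/mol above the complex of the two partners, in electronic energy at M06-2X/def2-TZVP//B3LYP-D3(BJ)/def2-SVP in the gas phase. The blind forecast of 14.0 kcal/mol for the barrier in electronic energy above the complex of the two partners at M06-2X/def2-TZVP//B3LYP-D3(BJ)/def2-SVP in the gas phase lies 2.7 kcal/mol under the calculated value.

And what lies at the other end of the path? There the calculation has a reaction energy that comes to -79.5 kcal/mol between the minima at the two ends of the path, in electronic energy at M06-2X/def2-TZVP//B3LYP-D3(BJ)/def2-SVP in the gas phase.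

Energies alone say nothing about geometry, so the next thing to check is the two new bonds, one at a time. The optimised structure has C4-C2 at 2.29 Å at the transition state. The forecast of 2.15 Å for C4-C2 is 0.14 Å shorter than the calculated value and counts as a hit. For the second new bond, the optimised structure has O3-C9 at 2.20 Å. The forecast of 2.35 Å for O3-C9 is 0.15 Å longer than the calculated value and counts as a hit. The expectation that C4-C2 would be shorter than O3-C9, however, does not hold.

A length means little until it has something to be set against. The finished ring supplies that, with C4-C2 at 1.44 Å at the product end of the path and O3-C9 at 1.33 Å.

How far along the path, then, does the top of the climb stand? Lengths alone cannot answer that, and bond orders are the second measure to ask for. By bond order is meant the Wiberg bond order in the IAO basis, by charge the IAO charge, at B3LYP-D3(BJ)/def2-SVP. The calculation has a bond order of 0.23 for C4-C2 at the transition state and a bond order of 0.23 for O3-C9. Among the bonds already present in the partners, the same structure has a bond order of 1.43 for N8-O3, a bond order of 2.12 for C4-N8 and a bond order of 2.53 for C2-C9. At the transition state, C4-C2 and O3-C9 are about equally far along. On average the two forming bonds stand at 19% of their change in bond order at the transition state. The blind forecast that the transition state would be early holds: this is an early transition state.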